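`C[C:10]([C:12](=[O:14])[NH2:8])=[C:1](C)C` is the starting material of the first reaction, and `C=[C:15](N)[C:2](C)(C(O)[CH:4]=[O:5])[OH:9]` is the starting material of the second. I take each one apart group by group, the way I read any drawing.

The first starting material is a primary amide on a tetrasubstituted alkene. C10 and C1 carry the carbon-carbon double bond. C10 bears a methyl group and the amide carbon C12, and C1 bears two methyl groups. C12 carries the oxygen O14 and the amino nitrogen N8. Every hydrogen in this molecule sits on a methyl carbon or on N8; the alkene carbons and C12 have none.

The second starting material is an open chain with plenty of oxygen on it. C2 is a tertiary alcohol carbon: it bears a methyl group, the hydroxyl oxygen O9 with its hydrogen H9, and C15. C15 carries an amino group and a methylene end, which makes it the substituted carbon of an enamine. The fourth bond at C2 runs to an unlabelled carbon with a hydroxyl group of its own, and from there the chain reaches C4, an aldehyde carbon with its oxygen O5. Hydrogens sit on the methyl carbon, the methylene end, the amino nitrogen, the two hydroxyl oxygens, the unlabelled carbon and the aldehyde carbon.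

Now the end of the first reaction: `C[C:10](=[C:12]=[O:14])[C:1](C)(C)[NH2:8]`. In the amide, C12-N8 breaks and C1-N8 forms. The amino group now stands on the carbon with the two methyl groups. C10-C1 drops to a single bond, and C12-C10 rises to a double bond. C12 has lost its nitrogen and is the middle carbon of a ketene, with C10 on one side and O14 on the other. No hydrogen changes its atom: the hydrogens on N8 travel with it. The amide and the alkene are gone, and a ketene and an amine on a tertiary carbon stand in their place. At the saddle point, four of the five named atoms form a ring, and C12-O14, a bond that changes only in its computed order, lies outside it.

The second reaction ends at `C=[C:15](N)[CH:4](C(O)[C:2](C)=[O:9])[OH:5]`. Here C2-C15 breaks and C4-C15 forms, which carries the enamine unit over to the old aldehyde carbon. O9-H9 breaks and O5-H9 forms. C2-O9 rises to a double bond, and C4-O5 drops to a single bond. C2 is now a methyl ketone carbon, and C4 is an alcohol carbon bearing the enamine unit. The unlabelled carbon with its hydroxyl group stays in the chain, and the enamine unit comes through as drawn. The reacting atoms form a ring of six atoms at the saddle point.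

Lay the two drawings next to each other. In each, a group leaves one carbon and lands on another with one carbon in between. In the amide, that carbon in between is C10. In the second reaction, it is the unlabelled carbon between C2 and C4. The travelling group is a nitrogen group in one drawing and a carbon group in the other. The amide carbon C12 stays bonded to O14 throughout. In the second reaction, the carbon-oxygen double bond changes place along the chain. Put the amino shift beside the carbon shift with its hydrogen transfer, and one or more of the bonds that form or break in the second reaction end at a hydrogen atom, in the first reaction none does; both start from one molecule and end as one; the two are paired because their electronic barriers lie within 5.0 kcal/mol, their heavy atoms within three, they share no molecule and are not of one class.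

Each barrier is counted from the minimum at the reactant end of the path; all stand at ωB97M-V/def2-TZVP on geometries from B3LYP-D3(BJ)/def2-SVP in the gas phase. A frequency calculation at B3LYP-D3(BJ)/def2-SVP gives the zero-point and thermal terms; the temperature is 298.15 K.

The first reaction's barrier in kcal/mol: electronic energy 57.9; with zero-point energy 56.6; enthalpy 56.0; free energy (harmonic, 1 atm) 57.6; free energy (low modes after Grimme, 1 M) 57.3.

From electronic energy to free energy, the second reaction's barrier in kcal/mol reads 60.3 (electronic energy), 57.1 (zero-point energy added), 56.8 (enthalpy), 57.9 (free energy, harmonic, 1 atm), 57.6 (free energy, low modes after Grimme, 1 M).

A move of the standard state from 1 atm to 1 M changes neither free-energy barrier: one species goes in and one saddle point comes out in each reaction. What is left of the last step once the standard state is set aside, -0.3 in the first reaction and -0.3 kcal/mol in the second, is the low modes' treatment after Grimme.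

In electronic energy the second reaction's barrier is the higher by 2.4 kcal/mol; in free energy (low modes after Grimme, 1 M) the two lie within 1.0 kcal/mol of each other: the gap has closed to within that mark. Zero-point energy gives +1.9, the step to enthalpy -0.3, the step to free energy +0.5 and the last step 0.0 kcal/mol to the first reaction's barrier less the second's: in sum +2.1 kcal/mol, from -2.4 kcal/mol in electronic energy to -0.3 kcal/mol in free energy (low modes after Grimme, 1 M); a plus raises the first reaction's barrier against the second's. Of the four steps zero-point energy moves the gap most; that step leads in 74 of every 100 pairs of this kind (a hydrogen at the changing bonds in one reaction alone; both from one molecule to one) chosen as this one is, computed alike, in which one step leads at all. Adding zero-point energy moves the second reaction's barrier by -3.2 and the first reaction's by -1.3 kcal/mol: the second reaction's step is the lower.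

O9-H9 sits in the hydroxyl group on C2, the carbon that also bears the enamine unit in the second reaction's starting material.

The drawings show eleven bonds to hydrogen at the start of the first reaction and eleven at the start of the second. Above 2,500 cm-1 the first reaction has eleven modes in the reactant and eleven at the saddle point, the second eleven and ten; in both the first count equals the number of bonds to hydrogen atoms; the second reaction has one such mode fewer at its saddle point and one bond to hydrogen that breaks, O9-H9; the first reaction has none fewer and none that breaks. Of the two zero-point steps the modes above 2,500 cm-1 give -0.7 in the first reaction and -5.3 kcal/mol in the second, the lower in the second reaction; all other modes together give -0.6 in the first and +2.1 kcal/mol in the second. In this pair, as in 79 of 100 of its kind, the lower zero-point step is that of the reaction with a hydrogen among the atoms whose bonds form or break; here every pair of the kind is counted, whichever step leads, and only the two zero-point steps are compared. The modes above 2,500 cm-1 are the stretches of the bonds to hydrogen; in the second reaction the hydrogen whose bond breaks has no such stretch at the saddle point, and that stretch's zero-point energy comes off the barrier; the modes above 2,500 cm-1 put 4.6 kcal/mol between the two zero-point steps, and all other modes together close 2.7 kcal/mol of that gap again.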